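Bonds to make and break, straight from the drawing: `Fc1ccc([C:7](=[O:1])[N-:8][N+:6]#[C:9]c2ccccc2)cc1>>Fc1ccc(-[c:7]2[o:1][c:9](-c3ccccc3)[n:6][n:8]2)cc1`. As drawn, from left to right, this step is a ring closure of an N-acyl nitrile imine to a 1,3,4-oxadiazole. C9-O1 is the one new bond on the product side, and no connection between labelled atoms is gone. The left-hand molecule is an open chain with an aryl group at each end. C7 is a carbonyl carbon: it holds O1 through a double bond, carries a para-fluorophenyl group and is singly bonded to N8. N8 bears a formal negative charge and no hydrogen, and it is singly bonded to N6. N6 bears a formal positive charge and is triple-bonded to C9, and C9 carries an unsubstituted phenyl group. The two formal charges stand on neighbouring nitrogens, and the molecule is neutral overall. The right-hand molecule has the same atoms and no formal charges. Its centre is a five-membered ring of one oxygen, two nitrogens and two carbons, with a phenyl group on one carbon and a para-fluorophenyl group on the other. In that ring O1 bridges C7 and C9, and N8 and N6 are the adjacent nitrogen pair. With the ring written in alternating bonds, C7-O1 drops to a single bond, N8-C7 rises to a double bond, and C9-N6 drops from a triple to a double bond. All energies are electronic energies in the gas phase; only the level of the energy changes: the geometries are those of B3LYP-D3(BJ)/def2-SVP; reaction energies are differences between the reactant and the product, each at its lowest located minimum. The reaction energy of this step is -30.6 kcal/mol at B3LYP/def2-SVP, -31.5 kcal/mol at B3LYP-D3(BJ)/def2-SVP; the shift is -0.9 kcal/mol. In this class, with 134 steps counted, the median shift is -0.9 kcal/mol and eight of ten fall between -1.0 kcal/mol and -0.5 kcal/mol; this step is among those counted and lies inside that span. Given a further step of the class, the class's rule gives its reaction energy at B3LYP-D3(BJ)/def2-SVP as the one at B3LYP/def2-SVP less 0.9 kcal/mol, usually to within 0.4 kcal/mol, as far as that span reaches from the median; it is the shift's spread that the margin measures: how near either level comes to the true value is another matter. On this step -30.6 kcal/mol less 0.9 kcal/mol gives -31.5 kcal/mol, which is the value computed at B3LYP-D3(BJ)/def2-SVP to the tenth.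

How often such an estimate holds was counted on some computed cases of the class; for further cases it may hold less often.

On the same geometries the more reliable ωB97M-V/def2-TZVP gives this step a reaction energy of -40.0 kcal/mol.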